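`[CH:7]#[N+:5][CH2-:9].FC(F)(F)[N:6]=[CH2:3]`

A trifluoromethyl group sits on the reacting nitrogen N6 in the step `[CH:7]#[N+:5][CH2-:9].FC(F)(F)[N:6]=[CH2:3]>>FC(F)(F)[N:6]1[CH2:9][N:5]=[CH:7][CH2:3]1`. The step drawn here, read from left to right, is a 1,3-dipolar cycloaddition of a nitrile ylide to an imine. The nitrile ylide `[CH:7]#[N+:5][CH2-:9]` is a chain of three heavy atoms: C7 bears one hydrogen and is triply bonded to N5, which carries the formal positive charge, and C9, bonded to N5, is a methylene end with the formal negative charge. The imine `FC(F)(F)[N:6]=[CH2:3]` has a double bond between N6 and C3; C3 is a methylene end with two hydrogens, and N6 holds the trifluoromethyl group. The product `FC(F)(F)[N:6]1[CH2:9][N:5]=[CH:7][CH2:3]1` is a neutral five-membered ring in which C7-C3 is a new bond and C9-N6 is a new bond. C3-N6 drops to a single bond. The triple bond of the ylide appears in the ring as a carbon-nitrogen double bond, between N5 and C7. The energies are electronic, in the gas phase; both levels are run on one set of geometries, from B3LYP-D3(BJ)/def2-SVP; each reaction energy is taken between the separate, relaxed molecules of the two sides. This step's reaction energy is -68.9 kcal/mol at B3LYP-D3(BJ)/def2-SVP and -73.3 kcal/mol at ωB97M-V/def2-TZVP: the reaction energy shifts by -4.4 kcal/mol. Within the class, over 45 counted steps, the same change of level shifts the reaction energy by -4.8 kcal/mol in the median, by -5.6 kcal/mol to -3.9 kcal/mol in eight of ten; among those counted, this step lies inside that span. On a further step of the class, the estimate of the reaction energy at ωB97M-V/def2-TZVP is the value at B3LYP-D3(BJ)/def2-SVP less 4.8 kcal/mol, with a margin of 0.9 kcal/mol, as far as that span reaches from the median; the margin tells how well the one level can stand in for the other in this class, not how accurate either is. Worked on this step, -68.9 kcal/mol less 4.8 kcal/mol makes -73.7 kcal/mol; the value computed at ωB97M-V/def2-TZVP is -73.3 kcal/mol, a gap of 0.4 kcal/mol, inside the margin.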